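How much does the barrier of this step change when the level of theory changes?

Let us start with the ring of atoms in which the bonds change, and read it off the reaction as drawn: `C[CH:2]=[N+:1]=[N-:8].CCO[C:7]1=[CH:6]CCC1>>CCO[C@@:7]12CCC[C@@H:6]1[N:8]=[N:1][C@H:2]2C`. On the left, C2 carries a methyl group and is doubly bonded to N1, and N1 is doubly bonded to N8, the end of the diazo unit. N1 bears the formal positive charge and N8 the formal negative one. In the second molecule, C7 carries the ethoxy group and is doubly bonded to C6, and both atoms belong to a carbon ring. On the right, C2-C7 and N8-C6 are the two new bonds, so the chain of C2, N1 and N8 has closed onto C6 and C7. The carbon ring stays, now joined to the new ring at C6 and C7. C2-N1 drops to a single bond, and so does C7-C6. At the saddle point, these reacting atoms form a ring of five atoms.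

The step drawn here, read from left to right, is a 1,3-dipolar cycloaddition of a diazo compound to an alkene.

Now to your question. The saddle point and the minima on both sides were optimised at B3LYP-D3(BJ)/def2-SVP, and each other level is a single point on those structures. Two things stay open for each level. How high is the barrier? And how far does it lie from the barrier at the geometry's own level?

One convention comes now: energies are given in electronic energy at B3LYP-D3(BJ)/def2-SVP in the gas phase and a barrier is counted from the separated molecules, unless something else is named. The geometry's own level has a 15.8 kcal/mol barrier in electronic energy above the separated molecules at B3LYP-D3(BJ)/def2-SVP in the gas phase. Across the whole step it has a -30.4 kcal/mol reaction energy in electronic energy between the separate, relaxed molecules of the two sides at B3LYP-D3(BJ)/def2-SVP in the gas phase.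

The next two levels share one basis set, so take them as a pair. The first of the pair gives a 24.9 kcal/mol barrier in electronic energy above the separated molecules at B3LYP/6-31G(d)//B3LYP-D3(BJ)/def2-SVP in the gas phase. For the whole step it gives a -24.8 kcal/mol reaction energy in electronic energy between the separate, relaxed molecules of the two sides at B3LYP/6-31G(d)//B3LYP-D3(BJ)/def2-SVP in the gas phase. Set against B3LYP-D3(BJ)/def2-SVP, B3LYP/6-31G(d)//B3LYP-D3(BJ)/def2-SVP raises the barrier, counted from the separated molecules, by 9.1 kcal/mol; both barriers are in electronic energy in the gas phase.

The second of the pair brings a 14.4 kcal/mol barrier in electronic energy above the separated molecules at B3LYP-D3(BJ)/6-31G(d)//B3LYP-D3(BJ)/def2-SVP in the gas phase. Its figure for the whole step is a -33.9 kcal/mol reaction energy in electronic energy between the separate, relaxed molecules of the two sides at B3LYP-D3(BJ)/6-31G(d)//B3LYP-D3(BJ)/def2-SVP in the gas phase. Set against B3LYP-D3(BJ)/def2-SVP, B3LYP-D3(BJ)/6-31G(d)//B3LYP-D3(BJ)/def2-SVP lowers the barrier, counted from the separated molecules, by 1.4 kcal/mol; both barriers are in electronic energy in the gas phase.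

The last two levels also share one basis set. The first of these yields an 18.7 kcal/mol barrier in electronic energy above the separated molecules at PBE0-D3(BJ)/def2-TZVP//B3LYP-D3(BJ)/def2-SVP in the gas phase. The whole step comes out as a -34.8 kcal/mol reaction energy in electronic energy between the separate, relaxed molecules of the two sides at PBE0-D3(BJ)/def2-TZVP//B3LYP-D3(BJ)/def2-SVP in the gas phase. Set against B3LYP-D3(BJ)/def2-SVP, PBE0-D3(BJ)/def2-TZVP//B3LYP-D3(BJ)/def2-SVP raises the barrier, counted from the separated molecules, by 2.9 kcal/mol; both barriers are in electronic energy in the gas phase.

The final level in our series brings a 22.5 kcal/mol barrier in electronic energy above the separated molecules at ωB97X-D/def2-TZVP//B3LYP-D3(BJ)/def2-SVP in the gas phase. For the whole step it brings a -33.4 kcal/mol reaction energy in electronic energy between the separate, relaxed molecules of the two sides at ωB97X-D/def2-TZVP//B3LYP-D3(BJ)/def2-SVP in the gas phase. Set against B3LYP-D3(BJ)/def2-SVP, ωB97X-D/def2-TZVP//B3LYP-D3(BJ)/def2-SVP raises the barrier, counted from the separated molecules, by 6.7 kcal/mol; both barriers are in electronic energy in the gas phase.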